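`[Pd+:4]([c:3]1ccc2n1[C@H](CNC2=O)CC(=O)OC)(<-[P:1](C1CCCCC1)(C1CCCCC1)C1CCCCC1)<-[OH:5][B-:6]1(OCCO1)[c:2]1ccc(F)cc1`

Three groups sit next to the metal at the start. Pd4 holds C3, a ring carbon of a pyrrole that shares an edge with a six-membered lactam ring, and that lactam ring carries a side chain ending in a methyl ester. Pd4 also holds the phosphorus P1 and the hydroxyl oxygen O5, whose arrow shows it giving both electrons to the metal. O5 is also bonded to B6, and this makes it the link between metal and boron. B6 has four neighbours: O5, the two oxygens of a five-membered ethylene glycol ring, and C2, the ring carbon of a para-fluorophenyl group.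

The step reads:

`[Pd+:4]([c:3]1ccc2n1[C@H](CNC2=O)CC(=O)OC)(<-[P:1](C1CCCCC1)(C1CCCCC1)C1CCCCC1)<-[OH:5][B-:6]1(OCCO1)[c:2]1ccc(F)cc1>>[Pd:4](<-[P:1](C1CCCCC1)(C1CCCCC1)C1CCCCC1)([c:3]1n2c(cc1)C(=O)NC[C@@H]2CC(=O)OC)([c:2]1ccc(cc1)F)<-[OH:5][B:6]1OCCO1`

P1 belongs to tricyclohexylphosphine. Across the arrow, the pyrrole and P1 keep their places on Pd4, O5 keeps both of its partners, and the boron ring stays whole, leaving B6 with three neighbours at the end.

What happens here is an aryl transfer from boron to palladium (a transmetalation).

C2 leaves B6 for Pd4.

OrbMol v2 (a neural network potential) yielded energies and coordinates.

The drawing leaves several questions open. Is C2 really apart from the metal at the start? How far has each of the two moving bonds travelled at the top of the climb? How do the groups stand around Pd4 there? What happens at boron along the way? What does the step cost?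

C2 already touches Pd4 at the start, though the drawing shows no bond between the two. In the form it leaves Pd4-C2 is 2.37 Å, at the saddle point 2.15 Å, in the form it reaches 2.04 Å. C2-B6 moves from 1.63 Å in the form it leaves to 1.96 Å in the transition state.

Now the arrangement of the four groups comes into view. Around Pd4, C2 faces P1 and O5 faces C3 at the saddle point. At the transition state the angle P1-Pd4-C2 is 172°, in the form it reaches 175°. At the transition state the angle C2-Pd4-O5 comes to 78°; it is 68° in the form it leaves and 87° in the form it reaches.

The other partner tells its own part of the story. At the transition state B6-O5 comes to 1.47 Å; it is 1.56 Å in the form it leaves and 1.39 Å in the form it reaches. The total of the angles between the oxygens at B6 moves from 324° through 340° in the transition state to 360°.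

One metal bond outside the exchange also takes part. In the form it leaves Pd4-P1 is 2.28 Å, at the saddle point 2.33 Å, in the form it reaches 2.41 Å.

The potential imitates ωB97M-V/def2-TZVPD.

The energies complete the walk.

Gas-phase electronic energy is meant, counted from the starting form, unless said otherwise.

The step carries a 10.1 kcal/mol barrier in electronic energy and a free energy barrier of 9.0 kcal/mol at 298 K (low modes treated after Grimme).

The barrier rests on one initial conformer.

The second minimum sits 2.6 kcal/mol below the first in electronic energy, and in free energy at 298 K the end lies at -4.6 kcal/mol against the start.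

Only this step of the coupling was computed, starting from the bound boronate.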